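What barrier and what transition state does the step `C[N:3]=[N+:7]=[N-:8].CCOC(=O)C[C:4]#[CH:6]>>CCOC(=O)C[c:4]1[n:3](C)[n:7][n:8][cH:6]1` have?

The forecaster could see the structures, the bonds that change, the level and the medium; it could see no number of the calculation. As drawn, from left to right, this step is a 1,3-dipolar cycloaddition of an azide to an alkyne. Partner A is `C[N:3]=[N+:7]=[N-:8]`, which bears N3, N7 and N8, and partner B is `[CH:6]#[C:4]CC(=O)OCC`, which bears C4 and C6. N3 carries the methyl group, C4 carries the methylene that leads to the ester group, and C6 carries a hydrogen. Two bonds form, N3-C4 and N8-C6. The product holds a five-membered ring, and in it the methyl group and the methylene stand on neighbouring ring atoms.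

The forecaster reasoned that the methylene would insulate the triple bond from the ester group, and that neither partner would be strongly activated. The forecaster reasoned that the neighbouring methyl group and methylene would push the barrier up a little further. From these points the forecaster inferred its figure for the barrier. The forecaster mistook N8 for the more nucleophilic end of partner A, which in an azide is the substituted nitrogen, here N3, and reasoned that N8-C6 would be the shorter of the two new bonds. N3-C4 was thought to be the longer one, held back by the neighbouring groups. The forecaster concluded that both distances would lie roughly midway between the nonbonded separation and the final ring bonds, and that the transition state would be central.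

The barrier comes first. Energies are given in electronic energy with zero-point energy at ωB97M-V/def2-TZVP//B3LYP-D3(BJ)/def2-SVP in the gas phase and a barrier is counted from the complex of the two partners, unless something else is named. In the calculation, the barrier in electronic energy with zero-point energy above the complex of the two partners in the gas phase, always with the saddle point and the minima on both sides as optimised at B3LYP-D3(BJ)/def2-SVP, comes to 19.1 kcal/mol at B3LYP-D3(BJ)/def2-SVP, 17.7 kcal/mol at B3LYP-D3(BJ)/6-31G(d), 22.4 kcal/mol at M06-2X/6-31G(d), 23.6 kcal/mol at ωB97X-D/6-311+G(d,p) and 23.3 kcal/mol at ωB97M-V/def2-TZVP. The blind forecast of 26.0 kcal/mol for the barrier in electronic energy with zero-point energy above the complex of the two partners at ωB97M-V/def2-TZVP//B3LYP-D3(BJ)/def2-SVP in the gas phase came out 2.7 kcal/mol too high.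

For the step from end to end, the calculation gives a reaction energy of -67.0 kcal/mol at ωB97M-V/def2-TZVP//B3LYP-D3(BJ)/def2-SVP in the gas phase, in electronic energy with zero-point energy, between the minima at the two ends of the path. Next comes the price of reshaping the partners: the electronic distortion energy of partner B at B3LYP-D3(BJ)/def2-SVP in the gas phase, 9.0 kcal/mol, is smaller than that of partner A, 18.9 kcal/mol. Between them the calculation finds an electronic interaction energy of -17.3 kcal/mol between the two distorted partners at the transition state at B3LYP-D3(BJ)/def2-SVP in the gas phase. The frontier orbitals of the two partners add one further figure: the gap from the HOMO of partner B to the LUMO of partner A at B3LYP-D3(BJ)/def2-SVP, 6.5 eV, is smaller than the gap from the HOMO of partner A to the LUMO of partner B at B3LYP-D3(BJ)/def2-SVP, 7.0 eV. What does a surrounding medium do to the climb? At B3LYP-D3(BJ)/def2-SVP, in electronic energy, the SMD (solvation model based on density) continuum model of acetonitrile in place of the gas phase raises the barrier, counted from the separated molecules, by 2.6 kcal/mol. At B3LYP-D3(BJ)/def2-SVP, in electronic energy, the SMD (solvation model based on density) continuum model of toluene in place of the gas phase moves the barrier, counted from the separated molecules, by 0.6 kcal/mol: the two values count as about the same.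

Now the geometry of the saddle point. The path runs in one stage, through a saddle point with a single imaginary frequency of 441i cm-1. In that mode, N3-C4 makes up 36% of the stretching of the two forming bonds in the imaginary mode, and N8-C6 makes up 64% of the stretching of the two forming bonds in the imaginary mode.

Of the two forming bonds, the optimised structure has an N3-C4 distance of 2.24 Å at the transition state. The forecast of 2.35 Å for N3-C4 came out 0.11 Å too long, which counts as a hit. Its partner in the ring closure shows an N8-C6 distance of 2.10 Å. The forecast of 2.15 Å for N8-C6 came out 0.05 Å too long, which counts as a hit. The product end gives the yardstick, with an N3-C4 distance of 1.36 Å at the product end of the path and an N8-C6 distance of 1.36 Å.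

Bond orders and charges come next. The charges are IAO charges and the bond orders are of Wiberg's kind, in the IAO basis, at B3LYP-D3(BJ)/def2-SVP. The two forming bonds stand with N3-C4 with a bond order of 0.26 at the transition state and N8-C6 with a bond order of 0.34. The bonds that the partners bring along carry N7-N8 with a bond order of 2.09 and C4-C6 with a bond order of 2.52. On the nitrogen end of the first new bond, the path starts from a charge of -0.29 e on N3 at the reactant end of the path and reaches a charge of -0.22 e on N3 at the transition state. Its carbon end starts from a charge of -0.03 e on C4 at the reactant end of the path and reaches a charge of 0.00 e on C4 at the transition state.

What remains is the position of the saddle point along the path. N3-C4 stands at 21% of its change in bond order, and N8-C6 stands at 24% of its change in bond order. On average the two forming bonds stand at 23% of their change in bond order, with a synchronicity of 0.91 at the transition state. N8-C6 and N3-C4 are about equally far along at the transition state. The blind forecast that the transition state would be central does not hold: the transition state is early.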